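I look first at what sits around the reacting atoms in `CCC[C:8]1=[CH:2][CH2:10][CH:5]=[C:6](C)[CH2:11]1>>CCC[c:8]1[cH:2][cH:10][cH:5][c:6](C)[cH:11]1.[H][H]`. The ring has six atoms. C11 carries H11 and lies between C8 and C6. A propyl group sits on C8, and a methyl group sits on C6. C10 carries H10 and lies between C2 and C5, each of which bears one ring hydrogen. So C10 and C11 stand opposite each other, and neither carries an alkyl group. The H10-C10 bond breaks, the C11-H11 bond breaks, and H10-H11 forms.

The step drawn here, read from left to right, is a loss of dihydrogen from a cyclohexa-1,4-diene to an arene.

What would one expect from this? The forecaster judged the propyl and methyl groups to have a small influence on the barrier. The forecaster expected the cost of the climb to come from two carbon-hydrogen bonds breaking at once, and mistook them for strong ones, though both are doubly allylic and weaker than ordinary carbon-hydrogen bonds. It expected the bond between the two hydrogens to be only partly formed at that point. It reasoned that the gain from the new ring would arrive late along the path. For the overall step, the forecaster expected that gain to roughly offset the cost of trading two carbon-hydrogen bonds for one bond between the hydrogens and a carbon-carbon pi bond. The step should then run mildly downhill on the electronic surface.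

I need an energy now. Unless something else is named, an energy here is an electronic energy at ωB97M-V/def2-TZVP on geometries from B3LYP-D3(BJ)/def2-SVP in the gas phase, and a barrier is counted from the reactant at its lowest located minimum.

The calculation gives a 50.3 kcal/mol barrier in electronic energy above the reactant at its lowest located minimum at ωB97M-V/def2-TZVP//B3LYP-D3(BJ)/def2-SVP in the gas phase. The blind forecast of 43.0 kcal/mol for the barrier in electronic energy above the reactant at its lowest located minimum at ωB97M-V/def2-TZVP//B3LYP-D3(BJ)/def2-SVP in the gas phase lies 7.3 kcal/mol under the calculated value.

I turn to the other levels on the same geometries. The barrier in electronic energy above the reactant at its lowest located minimum in the gas phase, always with the saddle point and the minima on both sides as optimised at B3LYP-D3(BJ)/def2-SVP, comes to 46.5 kcal/mol at B3LYP-D3(BJ)/def2-SVP, 52.4 kcal/mol at M06-2X/6-31G(d), 46.5 kcal/mol at PBE0-D3(BJ)/def2-TZVP and 50.3 kcal/mol at ωB97M-V/def2-TZVP. I take the geometry's own level as my reference. In electronic energy in the gas phase, the change from B3LYP-D3(BJ)/def2-SVP to M06-2X/6-31G(d)//B3LYP-D3(BJ)/def2-SVP raises the barrier, counted from the reactant at its lowest located minimum, by 5.9 kcal/mol. The next comparison is the hybrid with the triple-zeta basis: in electronic energy in the gas phase, the change from B3LYP-D3(BJ)/def2-SVP to PBE0-D3(BJ)/def2-TZVP//B3LYP-D3(BJ)/def2-SVP moves the barrier, counted from the reactant at its lowest located minimum, by 0.0 kcal/mol, which counts as about the same.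

I add the continuum media last, one at a time. Going from the gas phase to a conductor-like polarizable continuum model of acetonitrile at B3LYP-D3(BJ)/def2-SVP, in electronic energy, moves the barrier, counted from the reactant at its lowest located minimum, by 0.5 kcal/mol, which counts as about the same. I keep the solvent and change the model: going from the gas phase to the SMD (solvation model based on density) continuum model of acetonitrile at B3LYP-D3(BJ)/def2-SVP, in electronic energy, moves the barrier, counted from the reactant at its lowest located minimum, by 0.2 kcal/mol, which counts as about the same. Then I switch solvent. Going from the gas phase to a conductor-like polarizable continuum model of toluene at B3LYP-D3(BJ)/def2-SVP, in electronic energy, moves the barrier, counted from the reactant at its lowest located minimum, by 0.2 kcal/mol, which counts as about the same. Its second model comes next: going from the gas phase to the SMD (solvation model based on density) continuum model of toluene at B3LYP-D3(BJ)/def2-SVP, in electronic energy, moves the barrier, counted from the reactant at its lowest located minimum, by 0.1 kcal/mol, which counts as about the same.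

Where does the step lead? The path ends with a -1.1 kcal/mol reaction energy in electronic energy between the minima at the two ends of the path at B3LYP-D3(BJ)/def2-SVP in the gas phase. The same two ends show a 1.4 kcal/mol reaction energy in electronic energy between the minima at the two ends of the path at ωB97M-V/def2-TZVP//B3LYP-D3(BJ)/def2-SVP in the gas phase. The products, once apart, show a 2.7 kcal/mol reaction energy in electronic energy between the separate, relaxed molecules of the two sides at ωB97M-V/def2-TZVP//B3LYP-D3(BJ)/def2-SVP in the gas phase. The blind forecast of -3.0 kcal/mol for the reaction energy in electronic energy between the separate, relaxed molecules of the two sides at ωB97M-V/def2-TZVP//B3LYP-D3(BJ)/def2-SVP in the gas phase lies 5.7 kcal/mol under the calculated value.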